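`CC(=O)[C:4]#[N+:3][N-:7]C.CC(C)[C:2]#[CH:5]`

Two bonds have to be made on this board, C4-C2 and N7-C5, and none has to break outright. The reaction as drawn is `CC(=O)[C:4]#[N+:3][N-:7]C.CC(C)[C:2]#[CH:5]>>CC(=O)[c:4]1[n:3][n:7](C)[cH:5][c:2]1C(C)C`. The step drawn here, read from left to right, is a 1,3-dipolar cycloaddition of a nitrile imine to an alkyne.

Let us read the left side slowly. In the nitrile imine, C4 carries the acetyl group and stands in a triple bond to N3, which bears the formal positive charge. N3 is joined to N7, and N7 carries the methyl group and the formal negative charge. The atoms that have to take up new bonds, C4 and N7, therefore sit at the two ends of a chain of three atoms. In the alkyne, C2 carries the isopropyl group and C5 is the terminal carbon with its hydrogen, and these two atoms are joined by a triple bond.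

Now the right side. The molecule drawn there has a five-membered ring with two nitrogens side by side, the acetyl group on one ring carbon, the isopropyl group on its neighbour and the methyl group on a ring nitrogen. Reading round the ring we meet C4, N3, N7, C5 and C2, and C2 is joined back to C4. C4-N3 and C2-C5 are drawn triple on the left and stand as ring bonds on the right.

Before we put numbers on the board, we fix a convention: unless the sentence names something else, read every energy as electronic energy at B3LYP-D3(BJ)/def2-SVP in the gas phase and every barrier as measured from the complex of the two partners. For the bonds, bond orders are Wiberg bond orders in the IAO basis.

We look at C4 and C2, and at N7 and C5. Once 2% of the stretch of the path in which the bonds change lies behind, the electronic energy at B3LYP-D3(BJ)/def2-SVP in the gas phase has come to 8.7 kcal/mol above the complex of the two partners; C4-C2 measures 2.60 Å (bond order 0.08), N7-C5 measures 2.63 Å (0.07).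

Where does the transition state lie? The transition state lies at 21% of the stretch of the path in which the bonds change.

And how high is that point? We get a barrier of 11.1 kcal/mol at B3LYP-D3(BJ)/def2-SVP in the gas phase, in electronic energy, above the complex of the two partners. Beside it stands a barrier of 13.7 kcal/mol at ωB97M-V/def2-TZVP//B3LYP-D3(BJ)/def2-SVP in the gas phase, in electronic energy, above the complex of the two partners.

How far have the bond changes come at that saddle point? Judged by how far the bond changes have come at the transition state, 15% on average (under 40% early, over 60% late), the transition state is early; the per cent of the stretch says where it lies on the way, which is another measure. Along the path the bonds change in one stage.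

Back to C4-C2 and N7-C5, the two bonds we wrote up at the start. Once 52% of the stretch of the path in which the bonds change lies behind, the electronic energy at B3LYP-D3(BJ)/def2-SVP in the gas phase has come to 6.3 kcal/mol below the complex of the two partners; C4-C2 measures 1.87 Å (bond order 0.74), N7-C5 measures 2.15 Å (0.56).

The point at 52% of that stretch is not the path's end: its energy stands 100.2 kcal/mol above the minimum at the product end of the path. For the step as drawn, the calculation finds a reaction energy of -106.5 kcal/mol at B3LYP-D3(BJ)/def2-SVP in the gas phase, in electronic energy, between the minima at the two ends of the path.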